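Student: When this isocyanate closes to a four-membered ring, what happens along the way, and how high is the climb?

Let us begin with what the drawing shows. The reactant is `C/[CH:3]=[C:6](\N)[N:8]=[C:7]=O`. C3 is an alkene carbon that carries a methyl group and one hydrogen. Its double-bond partner C6 carries an amino group and is also bonded to N8. N8 is the nitrogen of the isocyanate group, doubly bonded to C7, and C7 in turn is doubly bonded to the terminal oxygen. So the chain runs C3, C6, N8, C7, and its two ends are an alkene carbon and the isocyanate carbon.

The product is `C[CH:3]1[C:7](=O)[N:8]=[C:6]1N`. Here C3 and C7 are joined, so a ring of four atoms has closed, made of C3, C6, N8 and C7. The oxygen stays on C7 as a carbonyl group outside the ring, the methyl group stays on C3, and the amino group stays on C6.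

Now list the bonds. C3-C7 forms. C6-C3 drops to a single bond. C6-N8 rises to a double bond. N8-C7 drops to a single bond. No bond is broken outright, and no atom leaves the molecule. The reacting atoms at the transition state are the same four that make up the ring.

That leaves these questions. How high is the barrier? Where along the path does the transition state lie? How long is the new bond at the two ends of the stretch in which the bonds change, and where does the energy stand there?

Two conventions come before any number. On the bonds, by bond order is meant the Wiberg bond order in the IAO basis. On the energies, what follows is electronic energy at B3LYP-D3(BJ)/def2-SVP in the gas phase wherever nothing else is named, with each barrier counted from the minimum at the reactant end of the path.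

Start at the reactant end and look at the distance between the alkene carbon and the isocyanate carbon. The calculation finds that 4% into the stretch of the path in which the bonds change, the electronic energy at B3LYP-D3(BJ)/def2-SVP in the gas phase stands at 21.4 kcal/mol above the minimum at the reactant end of the path; C3-C7 is 2.34 Å long (bond order 0.11).

Next, look for the top of the profile. According to the calculation, the transition state comes at 32% of the stretch of the path in which the bonds change. As for its character, judged by how far the bond changes have come, the transition state is central. For the height of that top the calculation gives a barrier of 28.3 kcal/mol in electronic energy above the minimum at the reactant end of the path at B3LYP-D3(BJ)/def2-SVP in the gas phase. With the geometry kept and the energy taken again, it gives a barrier of 25.5 kcal/mol in electronic energy above the minimum at the reactant end of the path at ωB97M-V/def2-TZVP//B3LYP-D3(BJ)/def2-SVP in the gas phase.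

You may also ask whether the path pauses anywhere between the ends. The calculation says that the path runs in one stage.

Beyond the top, keep your eye on the same pair of carbon atoms and ask where the new bond reaches the midpoint of its change. In the calculation, C3-C7 is half changed at 37% of the stretch of the path in which the bonds change.

Finally go to the product end of the stretch, where the four-membered ring is in place, and read the new bond and the energy once again. There the calculation finds that 99% into the stretch of the path in which the bonds change, the electronic energy at B3LYP-D3(BJ)/def2-SVP in the gas phase stands at 13.7 kcal/mol above the minimum at the reactant end of the path; C3-C7 is 1.64 Å long (bond order 0.85).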